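Which bonds change when this nitrile sulfide meets methyl vinyl sulfide, and how high is the barrier of that step?

Take the two partners as drawn and look at what sits on each atom that matters. In `Clc1ccccc1[C:5]#[N+:6][S-:2]` a chain of three atoms runs from carbon through nitrogen to sulfur. C5 carries a phenyl ring with a chlorine on the ring carbon next to the point of attachment. C5 is joined to N6 by a triple bond, and N6 is joined to S2. The formal positive charge stands on N6 and the formal negative charge on S2. In `CS[CH:1]=[CH2:7]` the bond C7-C1 is a double bond. C1 carries a hydrogen and a methylthio group, and C7 is a bare methylene end.

So each partner offers two ends: C5 and S2 on the chain, C7 and C1 on the vinyl group. Now write the reaction out: `Clc1ccccc1[C:5]#[N+:6][S-:2].CS[CH:1]=[CH2:7]>>CS[C@@H:1]1[S:2][N:6]=[C:5](c2ccccc2Cl)[CH2:7]1`.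

Read the product from its labels. C5 is now bonded to C7, and S2 is now bonded to C1, so the chain and the vinyl group have closed into a ring of five atoms. Walk round it from C1: S2, N6, C5, C7, and back to C1. Two bonds form, C5-C7 and S2-C1. C5-N6 drops to a double bond, the one double bond of the new ring, and C7-C1 drops to a single bond. The nitrogen-sulfur bond stays a single bond as drawn, and the product carries no formal charges. The chlorinated ring stays on C5, and the methylthio group stays on C1, which now bears four different groups: hydrogen, the methylthio group, S2 and C7.

That settles the bonds; the height of the step is the remaining question.

No structure was relaxed in a solvent: each number there rests on single points at the gas-phase geometries and is set against the gas phase; energies are electronic, at B3LYP-D3(BJ)/def2-SVP, the barrier counted from the complex of the two partners; 0.5 kcal/mol or less counts as about the same.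

The calculation finds a barrier of 13.0 kcal/mol in the gas phase for this ring closure.

For acetonitrile, the conductor-like model lowers the barrier by 0.7 kcal/mol; SMD lowers it by 1.1 kcal/mol.

For toluene, the conductor-like model lowers the barrier by 0.3 kcal/mol; SMD lowers it by 0.4 kcal/mol: both count as about the same as in the gas phase.

Acetonitrile and toluene leave the barrier about where the other does, 0.4 kcal/mol apart, both in the conductor-like model.

The charges are IAO charges.

The labelled atoms are C5, N6 and S2 of the nitrile sulfide and C1 and C7 of the vinyl group: C5-C7 and S2-C1 form, C5-N6 drops to a double bond, and C7-C1 drops to a single bond.

At the transition state the labelled atoms bear about as much charge, signs aside, as at the reactant end of the path.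

Take 100 steps computed alike whose labelled atoms bear about as much charge, signs aside, at the transition state: acetonitrile in the conductor-like model lowers the barrier in 47 of them, leaves it about the same in 35 and raises it in 18; this step is among the 47 with the lower barrier; in SMD acetonitrile lowers this step's barrier.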